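What is the barrier of `Cc1ccc[n:5]c1.CC(C)[C:7](=[O:3])[O:1][OH:6]>>Cc1ccc[n+:5]([O-:6])c1.CC(C)[C:7]([OH:3])=[O:1]`, and on which choices does its number depend?

In `Cc1ccc[n:5]c1`, N5 is the ring nitrogen, and a methyl group stands on a ring carbon one atom away from it. In `CC(C)[C:7](=[O:3])[O:1][OH:6]`, C7 carries an isopropyl group, the carbonyl oxygen O3 and the peroxide oxygen O1; O1 is bonded to O6, and O6 bears H6. As drawn, N5-O6 forms, H6-O3 forms, O6-H6 breaks and O6-O1 breaks. O1-C7 rises to a double bond and C7-O3 drops to a single bond. The products are `Cc1ccc[n+]([O-])c1` and `CC(C)C(=O)O`.

The step drawn here, read from left to right, is an oxidation of a pyridine at nitrogen to its N-oxide by a peracid.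

The forecaster reasoned that the methyl group would raise the nucleophilicity of N5 slightly. The isopropyl group should hardly change the peroxide bond strength. The forecaster argued that a polarised transition state would find no solvent to stabilise it. A weak oxygen-oxygen single bond should give way to a strong dative nitrogen-oxygen bond, and the peracid should become a more stable carboxylic acid. The forecaster judged that this exchange would make the step exothermic.

What follows is electronic energy at ωB97M-V/def2-TZVP on geometries from B3LYP-D3(BJ)/def2-SVP in the gas phase, with each barrier counted from the separated molecules, wherever nothing else is named.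

The calculation finds a barrier of 22.2 kcal/mol in electronic energy above the separated molecules at ωB97M-V/def2-TZVP//B3LYP-D3(BJ)/def2-SVP in the gas phase. For the height of this climb, the blind forecast of 22.0 kcal/mol for the barrier in electronic energy above the separated molecules at ωB97M-V/def2-TZVP//B3LYP-D3(BJ)/def2-SVP in the gas phase proved 0.2 kcal/mol too low, which counts as a hit.

Zero-point energy is the first correction, and it gives a barrier of 22.0 kcal/mol in electronic energy with zero-point energy above the separated molecules at ωB97M-V/def2-TZVP//B3LYP-D3(BJ)/def2-SVP in the gas phase. Enthalpy comes next, with a barrier of 22.1 kcal/mol in enthalpy above the separated molecules at ωB97M-V/def2-TZVP//B3LYP-D3(BJ)/def2-SVP in the gas phase.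

The free energy of activation is the free energy of the saddle point minus that of the separated molecules, each taken at one temperature and one standard state. The harmonic treatment yields a barrier of 32.9 kcal/mol in free energy (harmonic, 1 atm) above the separated molecules at ωB97M-V/def2-TZVP//B3LYP-D3(BJ)/def2-SVP in the gas phase. The treatment of the low modes is the next choice, and it brings a barrier of 34.6 kcal/mol in free energy (low modes after Grimme, 1 atm) above the separated molecules at ωB97M-V/def2-TZVP//B3LYP-D3(BJ)/def2-SVP in the gas phase. The standard state is the last choice, which brings a barrier of 31.0 kcal/mol in free energy (harmonic, 1 M) above the separated molecules at ωB97M-V/def2-TZVP//B3LYP-D3(BJ)/def2-SVP in the gas phase. The same switch on the other treatment gives a barrier of 32.7 kcal/mol in free energy (low modes after Grimme, 1 M) above the separated molecules at ωB97M-V/def2-TZVP//B3LYP-D3(BJ)/def2-SVP in the gas phase.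

The level of theory remains to be varied. With the saddle point and the minima on both sides kept as optimised at B3LYP-D3(BJ)/def2-SVP, the barrier in electronic energy above the separated molecules in the gas phase comes to 11.5 kcal/mol at B3LYP-D3(BJ)/def2-SVP, 15.0 kcal/mol at PBE0-D3(BJ)/def2-SVP, 19.9 kcal/mol at ωB97X-D/def2-SVP and 22.2 kcal/mol at ωB97M-V/def2-TZVP. Taken one at a time, in electronic energy in the gas phase, the change from B3LYP-D3(BJ)/def2-SVP to PBE0-D3(BJ)/def2-SVP//B3LYP-D3(BJ)/def2-SVP raises the barrier, counted from the separated molecules, by 3.5 kcal/mol. Likewise, in electronic energy in the gas phase, the change from B3LYP-D3(BJ)/def2-SVP to ωB97X-D/def2-SVP//B3LYP-D3(BJ)/def2-SVP raises the barrier, counted from the separated molecules, by 8.4 kcal/mol.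

The step leads on to its products. The path ends with a reaction energy of -30.7 kcal/mol in electronic energy between the minima at the two ends of the path at B3LYP-D3(BJ)/def2-SVP in the gas phase. The same minima show a reaction energy of -27.1 kcal/mol in electronic energy between the minima at the two ends of the path at ωB97M-V/def2-TZVP//B3LYP-D3(BJ)/def2-SVP in the gas phase. The molecules apart show a reaction energy of -21.8 kcal/mol in electronic energy between the separate, relaxed molecules of the two sides at ωB97M-V/def2-TZVP//B3LYP-D3(BJ)/def2-SVP in the gas phase. The blind forecast of -45.0 kcal/mol for the reaction energy in electronic energy between the separate, relaxed molecules of the two sides at ωB97M-V/def2-TZVP//B3LYP-D3(BJ)/def2-SVP in the gas phase proved 23.2 kcal/mol too low.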